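Three bonds are on trial in `O=[N+]([O-])c1ccc([C:3]#[CH:7])cc1.C[BH:8]C>>C[B:8](C)[C:3](c1ccc([N+](=O)[O-])cc1)=[CH2:7]`: C3-B8 forms, C7-H8 forms and B8-H8 breaks. Take none of that on trust, and read the labels off the drawing. On the left, C3 is the alkyne carbon joined to the benzene ring, and C7 is the terminal alkyne carbon, which carries its own hydrogen. The nitro group stands para to the alkyne on that ring. B8 is the boron of the other partner, bonded to two methyl groups and to H8. On the right, B8 is bonded to C3 and keeps both methyl groups, while the former H8 is bonded to C7, and C7 is a methylene end with two hydrogens. C3 and C7, joined by a triple bond on the left, are joined by a double bond on the right. The atoms named in the three bonds are four: C3, C7, B8 and H8. Each of C3 and C7 gains one new bond, B8 swaps H8 for C3, and H8 swaps B8 for C7. The methyl groups on B8 and the nitro group on the ring stand in none of the three bonds.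

As drawn, from left to right, this step is a hydroboration of an alkyne by a free monomeric borane, boron and hydrogen adding to one side over four centres.

Terms come before any number: the level is B3LYP-D3(BJ)/def2-SVP in the gas phase, the energies are given in electronic energy and a barrier is counted from the complex of the two partners, unless something else is named. For the bonds, bond orders are Wiberg bond orders in the IAO basis.

What separates C3 from B8, and C7 from H8, at a point on the climb, and what does B8-H8 look like there? 24% of the way along the stretch of the path in which the bonds change, the electronic energy at B3LYP-D3(BJ)/def2-SVP in the gas phase lies 6.3 kcal/mol above the complex of the two partners; C3-B8 measures 2.06 Å (bond order 0.30), C7-H8 measures 2.06 Å (0.05), B8-H8 measures 1.23 Å (0.85). Where does the transition state lie? 40% of the stretch of the path in which the bonds change lies before the transition state. And how far have the three bonds changed at that place? At the transition state the three forming and breaking bonds stand, on average, at 29% of their change in bond order; under 40% counts as early and over 60% as late, so it is early; the per cent of the stretch measures something else, the place on the way. Along the path the bonds change in one stage.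

How high is that saddle point? The calculation gives a 7.7 kcal/mol barrier above the complex of the two partners, in electronic energy at B3LYP-D3(BJ)/def2-SVP in the gas phase. Beside it stands an 8.1 kcal/mol barrier above the complex of the two partners, in electronic energy at ωB97M-V/def2-TZVP//B3LYP-D3(BJ)/def2-SVP in the gas phase.

Now turn to H8, the atom that has to change its partner from B8 to C7. Is anything left of B8-H8 near the close of the stretch, and what have C3-B8 and C7-H8 become there? 99% of the way along the stretch of the path in which the bonds change, the electronic energy at B3LYP-D3(BJ)/def2-SVP in the gas phase lies 29.6 kcal/mol below the complex of the two partners; C3-B8 measures 1.56 Å (bond order 0.90), C7-H8 measures 1.10 Å (0.93), B8-H8 measures 2.24 Å (0.03). From the point at 99% of that stretch the energy has 16.7 kcal/mol yet to fall to the minimum at the product end of the path. The calculation finds a reaction energy that comes to -46.3 kcal/mol between the minima at the two ends of the path, in electronic energy at B3LYP-D3(BJ)/def2-SVP in the gas phase.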